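Start at the reactant end of the path and trust only what the drawing shows: `[OH+]=C([C:2](C(F)(F)F)=[CH2:4])/[CH:9]=[CH:3]/C(F)(F)F>>OC1=[CH:9][C@H:3](C(F)(F)F)[CH2:4][C+:2]1C(F)(F)F`. The step drawn here, read from left to right, is a Nazarov cyclisation. On the left, an unlabelled carbon carries a hydroxyl oxygen through a double bond, and that oxygen bears the formal positive charge. This carbon has two arms. One arm begins at C2, which bears a trifluoromethyl group and is double-bonded to the methylene carbon C4. The other arm begins at C9, which is double-bonded to C3, and C3 bears the second trifluoromethyl group. C4 and C3 stand at the ends of these arms and share no bond.

On the right, the structure holds a five-membered ring. C4-C3 is the new bond, and it is the one bond drawn as forming. C4-C2 drops to a single bond. C9-C3 drops to a single bond, and the bond between C9 and the hydroxyl-bearing carbon rises to a double bond. The formal positive charge now stands on C2, the oxygen is a neutral hydroxyl group, and C3 has become a stereocentre.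

The drawing stops at these facts; heights and distances have to come from the calculation. Any height needs its convention: barriers are counted from the minimum at the reactant end of the path; unless something else is named they are given in electronic energy, in the gas phase, at B3LYP-D3(BJ)/def2-SVP. For how far a bond has changed, by bond order is meant the Wiberg bond order in the IAO basis.

How far apart do C4 and C3 stand on the climb, and at what energy? In the calculation, at 24% of the stretch of the path in which the bonds change the electronic energy at B3LYP-D3(BJ)/def2-SVP in the gas phase is 14.2 kcal/mol above the minimum at the reactant end of the path, with C4-C3 at 2.47 Å (bond order 0.14).

Where does the transition state lie? The transition state lies at 53% of the stretch of the path in which the bonds change. How high is it? The climb comes out as an 18.8 kcal/mol barrier in electronic energy above the minimum at the reactant end of the path at B3LYP-D3(BJ)/def2-SVP in the gas phase. Beside it stands a 19.1 kcal/mol barrier in electronic energy above the minimum at the reactant end of the path at ωB97M-V/def2-TZVP//B3LYP-D3(BJ)/def2-SVP in the gas phase. The path runs in one stage.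

How far has the bond change come at that saddle point? Judged by how far the bond change has come at the transition state, 41% (under 40% early, over 60% late), the transition state is central; the per cent of the stretch says where it lies on the way, which is another measure. And C4-C3, the one new bond: at what point of the stretch does it reach the middle of its change? C4-C3 reaches half of its change at 59% of the stretch of the path in which the bonds change.

What do C4 and C3 show at the transition state itself? At 53% of the stretch of the path in which the bonds change the electronic energy at B3LYP-D3(BJ)/def2-SVP in the gas phase is 18.8 kcal/mol above the minimum at the reactant end of the path, with C4-C3 at 2.10 Å (bond order 0.43). At 53% of that stretch the path is not yet at its end: the energy there lies 23.1 kcal/mol above the minimum at the product end of the path. The step carries a reaction energy in electronic energy between the minima at the two ends of the path at B3LYP-D3(BJ)/def2-SVP in the gas phase that comes to -4.3 kcal/mol.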